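`C[C:11]1=[CH:12][CH:3]=[C:13](C2OCCO2)[CH2:9][CH2:6]1.[CH:7]#[CH:1]`

The two ring carbons that give up hydrogen, C9 and C6, are bonded to each other, and each is a methylene. C9 is also bonded to C13, which bears a dioxolane ring through the carbon between that ring's two oxygens; C6 is also bonded to C11, which bears a methyl group. The step as drawn is `C[C:11]1=[CH:12][CH:3]=[C:13](C2OCCO2)[CH2:9][CH2:6]1.[CH:7]#[CH:1]>>C[c:11]1[cH:12][cH:3][c:13](C2OCCO2)[cH:9][cH:6]1.[CH2:7]=[CH2:1]`. As drawn, from left to right, this step is a transfer of two hydrogens from a cyclohexadiene to an alkyne, drawn as one step. The cyclohexadiene has a six-membered carbon ring. Its double bonds are C11-C12 and C3-C13, linked by the single bond C12-C3, and C9-C6 is a single bond. The alkyne is ethyne, with one hydrogen on each of C7 and C1 and a triple bond between them. On the product side stand ethene, where C7-C1 is a double bond and each of these carbons carries two hydrogens, and a benzene ring, where C9 and C6 each carry one hydrogen and the methyl and dioxolane groups sit opposite each other on C11 and C13. The new bonds are H9-C7 and H6-C1. The bonds that are gone are H9-C9 and C6-H6.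

Electronic energies in the gas phase are used throughout; reaction energies are differences between the separate, relaxed molecules of the two sides; the geometries come from B3LYP-D3(BJ)/def2-SVP and stay the same at both levels. This step's reaction energy is -52.4 kcal/mol at B3LYP-D3(BJ)/def2-SVP and -51.3 kcal/mol at B3LYP-D3(BJ)/def2-TZVP; that is a shift of +1.1 kcal/mol. Within the class, over 46 counted steps, the shift has its median at +0.9 kcal/mol; +0.6 kcal/mol to +1.4 kcal/mol holds eight of ten; among those counted, this step lies inside that span. With a further step of this class in hand, the class's rule gives that step's reaction energy at B3LYP-D3(BJ)/def2-TZVP as the one at B3LYP-D3(BJ)/def2-SVP plus 0.9 kcal/mol, give or take 0.5 kcal/mol, as far as that span reaches from the median; such a margin covers the move from one level to the other and says nothing of the error left at the second; in this class the margin exceeds half of the median shift (0.5 kcal/mol against 0.9 kcal/mol): eight of ten counted steps shift the same way, by anything from +0.6 kcal/mol to +1.4 kcal/mol, so the rule gives the direction rather than the size. This step by the rule: -52.4 kcal/mol plus 0.9 kcal/mol comes to -51.5 kcal/mol; at B3LYP-D3(BJ)/def2-TZVP the calculation gives -51.3 kcal/mol; the difference, 0.2 kcal/mol, is inside the margin; without the median shift the two values lie 1.1 kcal/mol apart.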